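`C[c:4]1[n:9][n:3](C2OCCO2)[c:7](=O)[o:1]1`

A single group separates the two molecules here, and it sits on N3. One ring is `C[c:4]1[n:9][n:3](C2OCCO2)[c:7](=O)[o:1]1`, carrying a 1,3-dioxolan-2-yl group on that nitrogen; the other is `Cc1nn(C[Si](C)(C)C)c(=O)o1`, carrying a (trimethylsilyl)methyl group in the identical position. Everything else in the two structures is shared.

What happens to such a ring? Each is a five-membered ring. Within it, C7 carries the carbonyl oxygen and is bonded to N3 and O1, while C4 carries the methyl group and is bonded to N9 and O1. The step as drawn for the dioxolanyl member is `C[c:4]1[n:9][n:3](C2OCCO2)[c:7](=O)[o:1]1>>C[C:4]#[N+:9][N-:3]C1OCCO1.O=[C:7]=[O:1]`. C4-O1 and N3-C7 break, and carbon dioxide leaves. C7-O1 rises to a double bond, and C4-N9 ends as a triple bond as drawn. The open chain keeps a positive charge on N9 and a negative charge on N3.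

Where does the change stand relative to all this? The varied group is attached directly to N3, an atom that gives up a bond in this step. Two questions open up. What does the group do to the barrier? And does N3-C7, the bond at its own atom, answer to the change, or does C4-O1 across the ring?

The barrier comes from the calculation. Unless something else is named, an energy here is an electronic energy at ωB97M-V/def2-TZVP on geometries from B3LYP-D3(BJ)/def2-SVP in the gas phase, and a barrier is counted from the reactant at its lowest located minimum. From the (trimethylsilyl)methyl member to the 1,3-dioxolan-2-yl member the barrier in electronic energy above the reactant at its lowest located minimum at ωB97M-V/def2-TZVP//B3LYP-D3(BJ)/def2-SVP in the gas phase goes down by 1.7 kcal/mol, from 60.7 kcal/mol to 59.0 kcal/mol.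

Now to the two transition states, starting from N3-C7, the bond on the atom that holds the group. The bond orders are of Wiberg's kind, in the IAO basis, at B3LYP-D3(BJ)/def2-SVP. How does N3-C7 stand beside C4-O1 in each member? C4-O1 is further along than N3-C7 at the transition state of the (trimethylsilyl)methyl member. Turning to the other member, at the transition state of the 1,3-dioxolan-2-yl member, N3-C7 is less advanced than C4-O1.

How do the members compare bond by bond, and how evenly do the two bonds break? The two members are about the same in the mean share of their change in bond order that the two breaking bonds have made, the share of its change in bond order that C4-O1 has made, the share of its change in bond order that N3-C7 has made and the synchronicity, all at the transition state.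

Where on the path do the saddle points stand? The transition state is late in both members.

Where does the step end, once the open chain and carbon dioxide have parted? The reaction energy in electronic energy between the separate, relaxed molecules of the two sides at ωB97M-V/def2-TZVP//B3LYP-D3(BJ)/def2-SVP in the gas phase for the 1,3-dioxolan-2-yl member, 50.7 kcal/mol, is lower than that for the (trimethylsilyl)methyl member, 54.5 kcal/mol.

A last look goes back to the barrier, where the barrier in electronic energy above the reactant at its lowest located minimum at B3LYP-D3(BJ)/def2-SVP in the gas phase for the 1,3-dioxolan-2-yl member, 53.9 kcal/mol, is lower than that for the (trimethylsilyl)methyl member, 55.0 kcal/mol.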